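Let me read the drawing first. The first member is drawn as `FC(F)[CH2:3][OH:4].Fc1cccc([CH:7]=[O:9])c1>>FC(F)[CH:3]=[O:4].Fc1cccc([CH2:7][OH:9])c1`. The alcohol `[OH:4][CH2:3]C(F)F` has a difluoromethyl group on C3, and C3 also holds H3. O4 carries H4. The aldehyde `[O:9]=[CH:7]c1cccc(F)c1` has its 3-fluorophenyl group directly on C7. The second member is drawn as `FC(F)[CH2:3][OH:4].CC(=O)OC[CH:7]=[O:9]>>FC(F)[CH:3]=[O:4].CC(=O)OC[CH2:7][OH:9]`. There the aldehyde `CC(=O)OC[CH:7]=[O:9]` has an acetoxymethyl group on C7.

I fix what must happen. H3 moves from C3 to C7, and H4 moves from O4 to O9. Two bonds form, H3-C7 and H4-O9. Two break, H3-C3 and O4-H4. C3-O4 rises to a double bond, and C7-O9 drops to a single bond. The one change stands on C7, an atom that gains a bond. The alcohol is the same in both members.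

The forecaster reasoned that conjugation with the ring would stabilise the 3-fluorophenyl aldehyde. It reasoned that this conjugation would be partly lost as C7 pyramidalizes on the way to the transition state. The acetoxymethyl carbonyl should have a more electrophilic carbon and no conjugation to give up. The forecaster expected the acetoxymethyl member to have the lower barrier. It thought the gap would stay limited with electron-withdrawing groups on both aldehydes and one unchanged alcohol.

I need the convention before any energy: unless something else is named, barriers are counted from the separated molecules and given in electronic energy, in the gas phase, at ωB97M-V/def2-TZVP//B3LYP-D3(BJ)/def2-SVP. The blind forecast that the acetoxymethyl member would have the lower barrier holds: the barrier in electronic energy above the separated molecules at ωB97M-V/def2-TZVP//B3LYP-D3(BJ)/def2-SVP in the gas phase for the acetoxymethyl member, 31.7 kcal/mol, is lower than that for the 3-fluorophenyl member, 34.2 kcal/mol. On the size of the difference, the blind forecast of 2.0 kcal/mol for the gap by which the acetoxymethyl member would lie below the other, both barriers taken in electronic energy above the separated molecules at ωB97M-V/def2-TZVP//B3LYP-D3(BJ)/def2-SVP in the gas phase, came out 0.5 kcal/mol too small, which counts as a hit. I commit to the plain statement: the barrier in electronic energy above the separated molecules at ωB97M-V/def2-TZVP//B3LYP-D3(BJ)/def2-SVP in the gas phase of the acetoxymethyl member lies 2.5 kcal/mol below that of the 3-fluorophenyl member.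

Now the transition states. Charges are IAO charges and bond orders are Wiberg bond orders in the IAO basis, at B3LYP-D3(BJ)/def2-SVP. The group sits on C7, where H3 arrives. I begin with H3-C7, then H3-C3, then the reacting atoms. The two members are about the same in the share of its change in bond order that H3-C7 has made, the share of its change in bond order that H3-C3 has made, the charge on H3, the charge on C3, the charge on O4, the charge on H4, the charge on C7 and the charge on O9, all at the transition state.

Next I take the hydrogen that travels between the oxygens. The share of its change in bond order that H4-O9 has made at the transition state of the acetoxymethyl member, 51%, is smaller than that at the transition state of the 3-fluorophenyl member, 60%. Then the bond it leaves. The share of its change in bond order that O4-H4 has made at the transition state of the 3-fluorophenyl member, 60%, is larger than that at the transition state of the acetoxymethyl member, 51%.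

I pair the bonds inside the 3-fluorophenyl member. At the transition state of the 3-fluorophenyl member, H4-O9 and O4-H4 are about equally far along. At the transition state of the 3-fluorophenyl member, H3-C3 and H3-C7 are about equally far along. I do the same for the other member. At the transition state of the acetoxymethyl member, H3-C7, H4-O9, H3-C3 and O4-H4 are about equally far along. And on the position along the path, the transition state is central in both members.

Where does the step end? The reaction energy in electronic energy between the separate, relaxed molecules of the two sides at ωB97M-V/def2-TZVP//B3LYP-D3(BJ)/def2-SVP in the gas phase for the 3-fluorophenyl member, 10.7 kcal/mol, is higher than that for the acetoxymethyl member, 5.1 kcal/mol.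

One more look at the two barriers. The barrier in electronic energy above the separated molecules at B3LYP-D3(BJ)/def2-SVP in the gas phase for the 3-fluorophenyl member, 25.5 kcal/mol, is higher than that for the acetoxymethyl member, 21.6 kcal/mol.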